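On seeing the five-membered ring, the forecaster thought of a cyclic electron shift that opens the ring in a single movement. The structures themselves say what has to happen. The reactant `C[CH:3]1[O:9][O:2][CH:6]=[CH:7]1` is a ring of three carbons and two oxygens, with a methyl group on C3, a drawn double bond between C6 and C7, and the two oxygens O9 and O2 joined to each other. In the product `C/[CH:3]=[CH:7]/[CH:6]=[O+:2]\[O-:9]` the chain is open. C3-O9 breaks. C3-C7 rises to a double bond, C6-C7 drops to a single bond, and C6-O2 rises to a double bond. O2 then bears a formal positive charge and O9, now at the end of the chain, a formal negative one.

The forecaster reasoned that the energy balance of the step would decide the look of its transition state. It reasoned that a neutral ring of ordinary bonds would lie below an open chain with opposite charges on neighbouring oxygens. The opening was therefore expected to cost energy. The forecaster held that a step of this kind would have a transition state close to the product in character. The breaking carbon-oxygen bond was expected to be stretched a long way toward rupture at that point. The forecaster thought that the methyl group and the terminal oxygen would ease the opening somewhat, but it judged that neither would alter the balance. The barrier was expected to follow from that cost.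

The geometry of the calculated path comes next. The calculation gives C3-O9 measuring 1.45 Å at the reactant end of the path, the length of a bond still intact, and at the saddle point it gives C3-O9 measuring 2.20 Å at the transition state. The reacting atoms form a ring of five atoms there, and the path runs in one stage.

How far have the electrons moved at that geometry? A convention is needed for this: the bond orders are of Wiberg's kind, in the IAO basis and the charges are IAO charges, at B3LYP-D3(BJ)/def2-SVP. The calculation gives a C3-O9 bond order of 0.40 at the transition state, and C3-O9 has made 68% of its change in bond order. Along the carbon chain it gives a C3-C7 bond order of 1.38 and a C6-C7 bond order of 1.48. The bond to the inner oxygen shows a C6-O2 bond order of 1.27. The charge on the departing oxygen goes from -0.23 e on O9 at the reactant end of the path to -0.39 e on O9 at the transition state in the calculation. Its former partner carries 0.11 e on C3 at the reactant end of the path and 0.03 e on C3 at the transition state.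

The energies need a convention as well: unless something else is named, an energy here is an electronic energy at M06-2X/def2-TZVP on geometries from B3LYP-D3(BJ)/def2-SVP in the gas phase, and a barrier is counted from the minimum at the reactant end of the path. For the step as a whole the calculation gives a reaction energy of 32.4 kcal/mol in electronic energy between the minima at the two ends of the path at M06-2X/def2-TZVP//B3LYP-D3(BJ)/def2-SVP in the gas phase. For the height of the saddle point, three functionals were applied to one geometry, and the same saddle point gives a barrier in electronic energy above the minimum at the reactant end of the path in the gas phase of 36.8 kcal/mol at B3LYP-D3(BJ)/def2-SVP, 42.6 kcal/mol at ωB97M-V/def2-TZVP and 44.9 kcal/mol at M06-2X/def2-TZVP.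

The verdicts can now be taken guess by guess. On the length of the breaking bond: the blind forecast of 2.10 Å for C3-O9 at the transition state came out 0.10 Å too short, which counts as a hit. On the place of the saddle point along the path: the blind forecast that the transition state would be late holds: the transition state is late. On the height of the climb: the blind forecast of 36.0 kcal/mol for the barrier in electronic energy above the minimum at the reactant end of the path at M06-2X/def2-TZVP//B3LYP-D3(BJ)/def2-SVP in the gas phase came out 8.9 kcal/mol too low.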